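`C=C/[CH:4]=[N+:6](/C)[CH2-:5].c1cncc([C:7]#[CH:3])c1`

Five atoms make up the ring in which the bonds change: C4, N6 and C5 come from one molecule, C7 and C3 from the other. The reaction as drawn is `C=C/[CH:4]=[N+:6](/C)[CH2-:5].c1cncc([C:7]#[CH:3])c1>>C=C[C@@H:4]1[N:6](C)[CH2:5][CH:3]=[C:7]1c1cccnc1`. The step drawn here, read from left to right, is a 1,3-dipolar cycloaddition of an azomethine ylide to an alkyne. In `C=C/[CH:4]=[N+:6](/C)[CH2-:5]`, N6 carries a formal positive charge and a methyl group, C5 is a methylene end with a formal negative charge, and C4 carries a vinyl group and is joined to N6 by a double bond. In `c1cncc([C:7]#[CH:3])c1`, C7 and C3 are joined by a triple bond; C7 carries the pyridine ring and C3 carries a hydrogen atom. Two bonds form, C4-C7 and C5-C3, and they join the two outer atoms of the chain C4, N6, C5 to the two ends of the alkyne. In `C=C[C@@H:4]1[N:6](C)[CH2:5][CH:3]=[C:7]1c1cccnc1`, the same five atoms stand in one ring and N6 is neutral. C4-N6 drops to a single bond, and C7-C3 is drawn as a double bond inside the ring. The vinyl group stays on C4, the pyridine ring stays on C7, and the methyl group stays on N6.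

Energies and bond orders now take over from the drawing. Unless something else is named, an energy here is an electronic energy at B3LYP-D3(BJ)/def2-SVP in the gas phase and a barrier is counted from the complex of the two partners. Bond orders are Wiberg bond orders in the IAO basis and charges are IAO charges. The path has a single stage. Where on that path does the transition state lie? The transition state lies at 14% of the stretch of the path in which the bonds change. Judged by how far the bond changes have come at the transition state, 15% on average (under 40% early, over 60% late), the transition state is early; the per cent of the stretch says where it lies on the way, which is another measure. How high does the transition state stand? The climb comes out as a 2.4 kcal/mol barrier at B3LYP-D3(BJ)/def2-SVP in the gas phase, in electronic energy, above the complex of the two partners. Beside it stands a 4.9 kcal/mol barrier at ωB97M-V/def2-TZVP//B3LYP-D3(BJ)/def2-SVP in the gas phase, in electronic energy, above the complex of the two partners.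

Two distances carry the account of the path: C4-C7 and C5-C3. 25% of the way along the stretch of the path in which the bonds change, the electronic energy at B3LYP-D3(BJ)/def2-SVP in the gas phase lies 0.9 kcal/mol above the complex of the two partners; C4-C7 measures 2.80 Å (bond order 0.14), C5-C3 measures 2.12 Å (0.45). Do C4-C7 and C5-C3 form together, or one after the other? Along the path C4-C7 lags behind C5-C3. C5-C3 has made half of its change by 29% of the stretch of the path in which the bonds change, and C4-C7 has made half of its change by 70% of that stretch. C7 and C4 are the atoms to look at again, with C3 and C5 beside them. 100% of the way along the stretch of the path in which the bonds change, the electronic energy at B3LYP-D3(BJ)/def2-SVP in the gas phase lies 52.8 kcal/mol below the complex of the two partners; C4-C7 measures 1.57 Å (bond order 0.91), C5-C3 measures 1.53 Å (1.00). The path goes on beyond the point at 100% of that stretch: the energy there is still 16.2 kcal/mol above the minimum at the product end of the path. The calculation gives a reaction energy of -69.0 kcal/mol at B3LYP-D3(BJ)/def2-SVP in the gas phase, in electronic energy, between the minima at the two ends of the path.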